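`C[CH:8]=[O:4].[H]/N=C(\N)C[CH:9]=C`

A methyl group and a hydrogen sit on C8, the carbon of a carbonyl group, and a methylene end and a hydrogen, H9, sit on C9 in this step: `C[CH:8]=[O:4].[H]/N=C(\N)C[CH:9]=C>>[H]/N=C(\N)C[C:9](=C)[CH:8](C)[OH:4]`. By its class are meant the steps of two public data sets, computed anew, that share its pattern of bonds formed, broken and changed in order between the same elements.

What are the two molecules? One is acetaldehyde, `C[CH:8]=[O:4]`, in which C8 is double-bonded to the oxygen O4. The other, `[H]/N=C(\N)C[CH:9]=C`, is an amidine with an open carbon chain. Its amidine carbon bears an amino group and a doubly bonded nitrogen that carries one hydrogen. A methylene link runs from that carbon to C9, and C9 is the inner carbon of a terminal carbon-carbon double bond. Neither molecule holds a ring as drawn.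

What lies next to the reacting atoms? On the side of C8 there is the methyl group and nothing else of carbon. On the side of C9 there is the methylene end, and one atom along the chain stands the methylene link, with the amidine carbon behind it.

Which bonds change? C8-C9 forms, and O4-H9 forms. C9-H9 breaks. C8-O4 drops to a single bond. H9 thus passes from a carbon to an oxygen in the same step that joins the two molecules. At the saddle point the reacting atoms C8, O4, H9 and C9 form a ring of four atoms.

What is new in the product, `[H]/N=C(\N)C[C:9](=C)[CH:8](C)[OH:4]`? C8 now bears a hydroxyl group, made of O4 and the former H9, and C9 bears C8 in the place of H9. The amidine unit and the double bond at C9 stand unchanged as drawn.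

Barriers from the separated molecules, in electronic energy, in the gas phase, on geometries optimised at B3LYP-D3(BJ)/def2-SVP. At M06-2X/def2-TZVP this step's barrier is 75.7 kcal/mol, at ωB97M-V/def2-TZVP 74.7 kcal/mol: a move by -1.0 kcal/mol. The 89 steps of its class computed alike show +0.6 kcal/mol in the median for that change, eight of ten between -0.9 kcal/mol and +1.2 kcal/mol: this step lies under the lower end of that span. The barrier at M06-2X/def2-TZVP with the class's median added came within 1.5 kcal/mol of the barrier at ωB97M-V/def2-TZVP in eight of ten or more of these steps: allow for as much on a next step of the class. For this step the sum is 76.3 kcal/mol and the barrier at ωB97M-V/def2-TZVP 74.7 kcal/mol: 1.6 kcal/mol apart, outside the allowance; taken as it is, the barrier at M06-2X/def2-TZVP misses that at ωB97M-V/def2-TZVP by 1.0 kcal/mol; this step is itself among the 89 steps counted.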